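`Clc1ccc(C2([S@@H+:5][SiH2-:8])CC2)cc1`

The sulfur S5 carries the hydrogen H5 and is bonded directly to the silicon Si8, and the drawn reaction is `Clc1ccc(C2([S@@H+:5][SiH2-:8])CC2)cc1>>Clc1ccc(C2([S:5][SiH3:8])CC2)cc1`. As drawn, from left to right, this step is a shift of a hydrogen from sulfur to silicon in the Lewis adduct of a silylene with a single thiol molecule, the second half of the insertion into the S-H bond, computed in the gas phase. Each side holds a single molecule, and the two molecules are isomers. The reactant, `[SiH2-:8][SH+:5]C1(c2ccc(Cl)cc2)CC1`, bears formal charges of opposite sign on two bonded atoms: plus on S5 and minus on Si8. S5 has three bonds in this drawing, and the labelled form marks its configuration. Si8 also has three bonds, and it carries two hydrogens and no carbon group. The substituent on sulfur is a three-membered carbocycle whose attached carbon also bears a benzene ring, with a chlorine para to that point of attachment. The product, `[SiH3:8][S:5]C1(c2ccc(Cl)cc2)CC1`, is a neutral sulfide with a silyl group, and its drawing shows no formal charge. The bond Si8-H5 is new on this side, and S5-H5 is lost. The new bond and the lost one share the atom H5. Si8 has four bonds here, three of them to hydrogen, and S5 has two, with no configuration marked. Of the three hydrogens on Si8, H5 comes from sulfur, and the other two stood on silicon in the reactant. Each reaction energy is the difference between the reactant and the product, each at its lowest located minimum: what the product side has, less what the reactant side has; throughout this class one molecule becomes another; geometries, harmonic frequencies and energies are all computed at B3LYP-D3(BJ)/def2-SVP in the gas phase; free energies are for ideal gases at 298.15 K, each species at 1 atm; the entropy term of a correction is minus that temperature times the change of entropy, so a loss of entropy gives it a plus sign. This step's reaction energy is -44.3 kcal/mol in electronic energy and -43.5 kcal/mol in free energy: a correction of +0.8 kcal/mol. The number of molecules stays the same, so translation and nearly all rotation carry over: the entropy term alone comes to +0.2 kcal/mol; beside the entropy term stands +0.6 kcal/mol of zero-point energy and thermal enthalpy. Taking every class together, over 17,607 computed steps in which one molecule becomes another, none larger than 26 non-hydrogen atoms, the middle one of the corrections is +0.1 kcal/mol; four in five stay between -1.6 kcal/mol and +3.1 kcal/mol; so the rule by the count of molecules reads, for a step of no known class: its electronic reaction energy unchanged, with 3.0 kcal/mol as the margin. Counting this class alone, 141 steps give a median correction of +1.3 kcal/mol, four in five between +0.5 kcal/mol and +2.2 kcal/mol; this step's own correction lies inside that range. Knowing the class sharpens the estimate: add 1.3 kcal/mol to the electronic reaction energy of a further step to reach the one in free energy, margin 0.9 kcal/mol (how far that range reaches from its median: at least four in five of the counted steps stay within that margin); both margins are on the correction between the two kinds of energy, neither on the level's own error; 0.9 kcal/mol on a median correction of 1.3 kcal/mol: more than half: what the class adds for a further step is the direction of the correction more than a number. This step by the count of molecules: -44.3 kcal/mol unchanged, against -43.5 kcal/mol from the calculation, a gap of 0.8 kcal/mol, inside the count's margin of 3.0 kcal/mol. The class's rule yields -44.3 kcal/mol plus 1.3 kcal/mol, that is -43.0 kcal/mol, and leaves 0.5 kcal/mol to the computed -43.5 kcal/mol: inside the class's margin of 0.9 kcal/mol; of the two the class's rule lands nearer.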